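In `Cc1ccc([C@@H:6]2[CH:3]=[CH:8][CH:2]=[CH:1]2)cc1` the para-methylphenyl group sits on C6, the one saturated carbon of a five-membered ring, and the same carbon carries H6. Its ring neighbours C1 and C3 each belong to a double bond of the diene. The product `Cc1ccc([C:6]2=[CH:3][CH:8]=[CH:2][CH2:1]2)cc1` has the former H6 on C1, so H6-C6 breaks and H6-C1 forms. C6-C3 rises to a double bond and C8-C2 rises to a double bond. C3-C8 drops to a single bond and C2-C1 drops to a single bond. The aryl group now stands on a doubly bonded carbon.

The forecaster reasoned that the ring already places the migrating hydrogen close to its destination, so that the climb should be easier than in an open chain. It reasoned that the aryl group would stabilise the delocalised character developing at the carbon that gives up the hydrogen, and that the barrier should therefore lie somewhat under that of the unsubstituted ring. For the reaction energy, the forecaster argued that the aryl group is cut off from the diene at the start and would be conjugated with it at the end, so that the step should release some energy. The remote methyl group was expected to matter hardly at all.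

As to convention, energies are given in electronic energy at ωB97M-V/def2-TZVP//B3LYP-D3(BJ)/def2-SVP in the gas phase, unless something else is named, and a barrier is counted from the reactant at its lowest located minimum. For this saddle point the calculation gives a 24.0 kcal/mol barrier in electronic energy above the reactant at its lowest located minimum at ωB97M-V/def2-TZVP//B3LYP-D3(BJ)/def2-SVP in the gas phase. On the height of the climb: the blind forecast of 23.0 kcal/mol for the barrier in electronic energy above the reactant at its lowest located minimum at ωB97M-V/def2-TZVP//B3LYP-D3(BJ)/def2-SVP in the gas phase was 1.0 kcal/mol too low, which counts as a hit. The two sides of the step are separated by a reaction energy of -5.1 kcal/mol in electronic energy between the separate, relaxed molecules of the two sides at ωB97M-V/def2-TZVP//B3LYP-D3(BJ)/def2-SVP in the gas phase. The blind forecast of -4.0 kcal/mol for the reaction energy in electronic energy between the separate, relaxed molecules of the two sides at ωB97M-V/def2-TZVP//B3LYP-D3(BJ)/def2-SVP in the gas phase was 1.1 kcal/mol too high, which counts as a hit.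

The same saddle point can be quoted in other kinds of energy. Zero-point energy is the vibrational energy that a molecule keeps even in its lowest vibrational state. Once it is included, going from electronic energy to electronic energy with zero-point energy at B3LYP-D3(BJ)/def2-SVP in the gas phase lowers the barrier, counted from the reactant at its lowest located minimum, by 2.3 kcal/mol. For the enthalpy, going from electronic energy to enthalpy at B3LYP-D3(BJ)/def2-SVP in the gas phase lowers the barrier, counted from the reactant at its lowest located minimum, by 2.4 kcal/mol. One step on, going from electronic energy to free energy (harmonic, 1 atm) at B3LYP-D3(BJ)/def2-SVP in the gas phase lowers the barrier, counted from the reactant at its lowest located minimum, by 2.3 kcal/mol. With the low modes treated after Grimme and the standard state changed, the optimised structures yield a 21.8 kcal/mol barrier in free energy (low modes after Grimme, 1 M) above the reactant at its lowest located minimum at ωB97M-V/def2-TZVP//B3LYP-D3(BJ)/def2-SVP in the gas phase.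

The level of theory is the remaining variable: with the saddle point and the minima on both sides kept as optimised at B3LYP-D3(BJ)/def2-SVP, the barrier in electronic energy above the reactant at its lowest located minimum in the gas phase comes to 23.0 kcal/mol at B3LYP-D3(BJ)/def2-SVP, 24.2 kcal/mol at B3LYP-D3(BJ)/def2-TZVP, 24.0 kcal/mol at M06-2X/6-31G(d), 22.4 kcal/mol at M06-2X/def2-TZVP and 24.0 kcal/mol at ωB97M-V/def2-TZVP. Against the geometry's own level, going from B3LYP-D3(BJ)/def2-SVP to B3LYP-D3(BJ)/def2-TZVP//B3LYP-D3(BJ)/def2-SVP, in electronic energy in the gas phase, raises the barrier, counted from the reactant at its lowest located minimum, by 1.2 kcal/mol. With the other functional, going from B3LYP-D3(BJ)/def2-SVP to M06-2X/6-31G(d)//B3LYP-D3(BJ)/def2-SVP, in electronic energy in the gas phase, moves the barrier, counted from the reactant at its lowest located minimum, by 1.0 kcal/mol, which counts as about the same, and going from B3LYP-D3(BJ)/def2-SVP to M06-2X/def2-TZVP//B3LYP-D3(BJ)/def2-SVP, in electronic energy in the gas phase, moves the barrier, counted from the reactant at its lowest located minimum, by 0.7 kcal/mol, which counts as about the same.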